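Faced with `COC[CH2:5][OH:6].CC(C)/[CH:3]=[N:9]/C>>COC[CH:5]=[O:6].CC(C)[CH2:3][NH:9]C`, the forecaster reasoned that the two sides should lie close to balance in energy. As drawn, from left to right, this step is an uncatalysed transfer of two hydrogens from an alcohol to an imine. Partner A is `COC[CH2:5][OH:6]`, which bears C5, O6, H6 and H5, and partner B is `C/[N:9]=[CH:3]/C(C)C`, which bears C3 and N9. What can be read off the drawing? C5 bears the methoxymethyl group and the oxygen O6, while C3 bears the isopropyl group and is doubly bonded to N9, which carries a methyl group. H5 must leave C5 for C3, and H6 must leave O6 for N9. C5-O6 rises to a double bond and C3-N9 drops to a single bond.

The forecaster pictured H5 leaving C5 as a hydride and H6 leaving O6 as a proton. It argued that oxidising the alcohol should cost roughly what saturating the imine returns. The methoxymethyl group was thought to make the alcohol a slightly poorer hydride donor. The forecaster judged that the isopropyl group should make the imine a slightly poorer hydride acceptor. Both effects should nudge the barrier upward. With no metal and no acid present, the transfer should also carry an intrinsic cost, since two bonds break and two form while charge is only partly compensated. The forecaster concluded that near balance should put the transition state in the middle of the path. H5 should stand roughly equidistant from C5 and C3 but slightly closer to its origin, since the hydride was expected to be only beginning to develop on the donor side.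

Each of those claims needs a test. What has to be known at the outset? Whether a single saddle point links the two sides, and what moves in it. The calculated saddle point has a single imaginary frequency of 964i cm-1. Along the path the bonds change in one stage. Which stretches carry that motion? Of the stretching of the four forming and breaking bonds in the imaginary mode, O6-H6 makes up 34%, and of the stretching of the four forming and breaking bonds in the imaginary mode, H5-C3 makes up 31%. Of the stretching of the four forming and breaking bonds in the imaginary mode, H5-C5 makes up 22%, and of the stretching of the four forming and breaking bonds in the imaginary mode, H6-N9 makes up 13%.

Where, then, does H5 stand? Measured from an H5-C5 distance of 1.11 Å at the reactant end of the path, the saddle point has an H5-C5 distance of 1.28 Å at the transition state. The forecast of 1.33 Å for H5-C5 turned out 0.05 Å too long, which counts as a hit. The other side of that hydrogen needs its own check. Against an H5-C3 distance of 1.12 Å at the product end of the path, the optimised structure has an H5-C3 distance of 1.54 Å at the transition state. The forecast of 1.42 Å for H5-C3 turned out 0.12 Å too short. And H6? Its pair on the oxygen side is an O6-H6 distance of 0.98 Å at the reactant end of the path and an O6-H6 distance of 1.41 Å at the transition state. On the nitrogen side the pair is an H6-N9 distance of 1.12 Å and an H6-N9 distance of 1.02 Å at the product end of the path.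

Distances alone leave a question open, and a second measure is needed: by bond order is meant the Wiberg bond order in the IAO basis, by charge the IAO charge, at B3LYP-D3(BJ)/def2-SVP. How far has each bond come? H5-C5 has covered 37% of the way to its product bond order at the transition state, and H5-C3 has covered 35% of the way to its product bond order. O6-H6 has covered 68% of the way to its product bond order, and H6-N9 has covered 67% of the way to its product bond order. What of the two heavy-atom bonds? The saddle point carries a bond order of 1.30 for C5-O6 and a bond order of 1.41 for C3-N9. For the whole set, the four forming and breaking bonds have made 52% of their change in bond order on average. The four bonds also show a synchronicity of 0.80 at the transition state. The blind forecast that the transition state would be central holds: the transition state is central.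

Energies come next, and here the level is ωB97M-V/def2-TZVP//B3LYP-D3(BJ)/def2-SVP in the gas phase, energies are told in electronic energy and a barrier is measured from the separated molecules, save where something else is named. What does it cost to bring each molecule into this shape? Partner A needs 70.4 kcal/mol of electronic energy to distort partner A into its transition-state shape at B3LYP-D3(BJ)/def2-SVP in the gas phase. Partner B needs 11.8 kcal/mol of electronic energy to distort partner B into its transition-state shape at B3LYP-D3(BJ)/def2-SVP in the gas phase. Against these stands an electronic interaction energy of -63.2 kcal/mol between the two distorted partners at the transition state at B3LYP-D3(BJ)/def2-SVP in the gas phase. What separates the two ends of the step? The calculation has a reaction energy that comes to 0.7 kcal/mol in electronic energy between the separate, relaxed molecules of the two sides at ωB97M-V/def2-TZVP//B3LYP-D3(BJ)/def2-SVP in the gas phase. One question remains: how high is the climb? A first answer is a barrier that comes to 18.9 kcal/mol in electronic energy above the separated molecules at B3LYP-D3(BJ)/def2-SVP in the gas phase. The second answer is a barrier that comes to 29.7 kcal/mol in electronic energy above the separated molecules at ωB97M-V/def2-TZVP//B3LYP-D3(BJ)/def2-SVP in the gas phase. The blind forecast of 33.0 kcal/mol for the barrier in electronic energy above the separated molecules at ωB97M-V/def2-TZVP//B3LYP-D3(BJ)/def2-SVP in the gas phase turned out 3.3 kcal/mol too high.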